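I start with the drawing: `C[C:11]1=[CH:1][CH:2]=[C:3](c2cccnc2)[CH2:8][CH2:9]1.Cl[C:4]#[CH:6]>>C[c:11]1[cH:1][cH:2][c:3](-c2cccnc2)[cH:8][cH:9]1.Cl[CH:4]=[CH2:6]`. The two hydrogens that move are H8 on C8 and H9 on C9. C8 stands next to C3, and C3 carries the pyridine ring. C9 stands next to C11, and C11 carries the methyl group. On the alkyne, C4 carries the chlorine and C6 carries a hydrogen.

As drawn, from left to right, this step is a transfer of two hydrogens from a cyclohexadiene to an alkyne, drawn as one step.

I write down the bonds. H8-C6 forms and H9-C4 forms. H8-C8 breaks and C9-H9 breaks. So two bonds form and two break. The six-membered ring of the starting material ends as a benzene ring, and the alkyne ends as an alkene with its chlorine still in place.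

Now the open questions. How high is the saddle point of this step? What happens to that height when I change the kind of energy? What happens when I keep the structures and change the method?

I fix my reference. Here the level is ωB97M-V/def2-TZVP//B3LYP-D3(BJ)/def2-SVP in the gas phase, energies are told in electronic energy and a barrier is measured from the complex of the two partners, save where something else is named. For this step the calculation gives a 35.9 kcal/mol barrier above the complex of the two partners, in electronic energy at ωB97M-V/def2-TZVP//B3LYP-D3(BJ)/def2-SVP in the gas phase.

I go to the next kind of energy. The vibrational ground state brings a 32.6 kcal/mol barrier above the complex of the two partners, in electronic energy with zero-point energy at ωB97M-V/def2-TZVP//B3LYP-D3(BJ)/def2-SVP in the gas phase. Next comes a 31.6 kcal/mol barrier above the complex of the two partners, in enthalpy at ωB97M-V/def2-TZVP//B3LYP-D3(BJ)/def2-SVP in the gas phase.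

The harmonic treatment yields a 35.5 kcal/mol barrier above the complex of the two partners, in free energy (harmonic, 1 atm) at ωB97M-V/def2-TZVP//B3LYP-D3(BJ)/def2-SVP in the gas phase. I change the treatment of the low modes and get a 34.1 kcal/mol barrier above the complex of the two partners, in free energy (low modes after Grimme, 1 atm) at ωB97M-V/def2-TZVP//B3LYP-D3(BJ)/def2-SVP in the gas phase. I change the standard state in the harmonic case and get a 35.5 kcal/mol barrier above the complex of the two partners, in free energy (harmonic, 1 M) at ωB97M-V/def2-TZVP//B3LYP-D3(BJ)/def2-SVP in the gas phase. I do the same with the low modes treated after Grimme and get a 34.1 kcal/mol barrier above the complex of the two partners, in free energy (low modes after Grimme, 1 M) at ωB97M-V/def2-TZVP//B3LYP-D3(BJ)/def2-SVP in the gas phase.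

Now I hold the structures still and change the method. Keeping the structures of the saddle point and of the minima on both sides as B3LYP-D3(BJ)/def2-SVP gave them, the barrier in electronic energy above the complex of the two partners in the gas phase is 26.3 kcal/mol at B3LYP-D3(BJ)/def2-SVP, 28.9 kcal/mol at B3LYP-D3(BJ)/def2-TZVP, 35.8 kcal/mol at M06-2X/def2-TZVP, 25.8 kcal/mol at PBE0-D3(BJ)/def2-TZVP and 35.9 kcal/mol at ωB97M-V/def2-TZVP.

I take the shifts one at a time. In electronic energy in the gas phase, the change from B3LYP-D3(BJ)/def2-SVP to B3LYP-D3(BJ)/def2-TZVP//B3LYP-D3(BJ)/def2-SVP raises the barrier, counted from the complex of the two partners, by 2.6 kcal/mol. In electronic energy in the gas phase, the change from B3LYP-D3(BJ)/def2-SVP to M06-2X/def2-TZVP//B3LYP-D3(BJ)/def2-SVP raises the barrier, counted from the complex of the two partners, by 9.5 kcal/mol. In electronic energy in the gas phase, the change from B3LYP-D3(BJ)/def2-SVP to PBE0-D3(BJ)/def2-TZVP//B3LYP-D3(BJ)/def2-SVP moves the barrier, counted from the complex of the two partners, by 0.5 kcal/mol: the two values count as about the same.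

Where does the step lead?

The step has a reaction energy of -56.2 kcal/mol between the minima at the two ends of the path, in electronic energy at ωB97M-V/def2-TZVP//B3LYP-D3(BJ)/def2-SVP in the gas phase.

It also has a reaction energy of -59.6 kcal/mol between the minima at the two ends of the path, in electronic energy at B3LYP-D3(BJ)/def2-SVP in the gas phase.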